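`COC(=O)C[n:6]1[n:4][c:2](C)[o:1][c:8]1=O>>COC(=O)C[N-:6][N+:4]#[C:2]C.O=[C:8]=[O:1]`

`C[Si](C)(C)C[n:6]1[n:4][c:2](C)[o:1][c:8]1=O>>C[Si](C)(C)C[N-:6][N+:4]#[C:2]C.O=[C:8]=[O:1]`

The pair shown is made of two reactions of a single class: each time, from left to right as drawn, a loss of carbon dioxide from a 1,3,4-oxadiazol-2(3H)-one to a nitrile imine.

The (methoxycarbonyl)methyl member and the (trimethylsilyl)methyl member both have a single molecule on the left-hand side, built on the same five-membered ring. The ring is made up of N6, N4, C2, O1 and C8, bonded in that sequence, with N6 closing onto C8; C2 and N4 share a double bond, C2 bears a methyl group, and C8 bears a carbonyl oxygen. The right-hand side of each reaction holds two molecules. One is carbon dioxide, made of C8, O1 and the carbonyl oxygen. The other is an open chain in which C2 is bonded to N4 and N4 to N6, with a positive formal charge on N4 and a negative one on N6. In both reactions, C2-O1 and N6-C8 break. C8-O1 rises to a double bond, and C2-N4 is drawn as a triple bond on the right-hand side. The one group that is changed is the substituent on N6: (methoxycarbonyl)methyl in the one member, (trimethylsilyl)methyl in the other. On each side of both reactions, its methylene carbon is bonded directly to N6, an atom whose bonds change.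

Reaction energies are ranked with their signs, the more negative being the lower, and not ranked at 1.0 kcal/mol or less apart; either member's reaction energy is a difference between the separate, relaxed molecules of the two sides: right-hand side less left-hand side; neither the kind of energy nor the medium changes: each number is an electronic reaction energy in the gas phase; at neither level is a structure relaxed again: reactants and products stand as optimised at B3LYP-D3(BJ)/def2-SVP. The (methoxycarbonyl)methyl member has a reaction energy of 48.3 kcal/mol at B3LYP-D3(BJ)/def2-SVP, the (trimethylsilyl)methyl member one of 50.4 kcal/mol; the two differ by 2.1 kcal/mol, with the (methoxycarbonyl)methyl member the lower. At ωB97M-V/def2-TZVP the (methoxycarbonyl)methyl member shows a reaction energy of 52.2 kcal/mol, the (trimethylsilyl)methyl member one of 54.5 kcal/mol; the two differ by 2.3 kcal/mol, with the (methoxycarbonyl)methyl member the lower. Run the (trimethylsilyl)methyl member's reaction forwards and the (methoxycarbonyl)methyl member's backwards, on paper: the energy of that exchange is the (trimethylsilyl)methyl member's reaction energy less the (methoxycarbonyl)methyl member's. Between B3LYP-D3(BJ)/def2-SVP and ωB97M-V/def2-TZVP the shifts in reaction energy are +3.9 kcal/mol for the (methoxycarbonyl)methyl member, +4.1 kcal/mol for the (trimethylsilyl)methyl member; the difference reads +2.1 kcal/mol at B3LYP-D3(BJ)/def2-SVP and +2.3 kcal/mol at ωB97M-V/def2-TZVP and so changes by 0.2 kcal/mol. Within the class (86 counted pairs from 41 reactions), one reaction energy shifts by 4.2 kcal/mol and a pair's difference by 0.2 kcal/mol (median sizes); in eight pairs out of ten the difference changes by 0.6 kcal/mol at most; of 49 pairs with a lower member at B3LYP-D3(BJ)/def2-SVP, that member is still the lower at ωB97M-V/def2-TZVP in 49, the other one in none, and the call is too close in none; this pair is one of the pairs counted for the class. In the case of one more pair from this class, take the difference as it stands at B3LYP-D3(BJ)/def2-SVP and use that value at ωB97M-V/def2-TZVP: eight pairs out of ten stay within 0.6 kcal/mol; in 49 of the 49 ranked pairs the lower member stays the same; single reaction energies are shifted at least twice as much, 4.2 kcal/mol against 0.2 kcal/mol in the median; the counts compare one setting with the other and give no verdict on either level. In this pair the difference changes by 0.2 kcal/mol, within the rule's 0.6 kcal/mol; and the (methoxycarbonyl)methyl member keeps the lower reaction energy from B3LYP-D3(BJ)/def2-SVP to ωB97M-V/def2-TZVP.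

How often such an estimate holds was counted on some computed cases of the class; for further cases it may hold less often.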